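Let us start with what the forecaster could see, and what not. It had the two drawn molecules, the list of bonds that change, the endo shape of the saddle point with the ester carbonyl s-cis to the reacting double bond beside it, and the method; it had no number from the calculation. On the board we write the whole step as `CN(C)/[CH:2]=[CH:1]/[CH:9]=[CH2:6].COC(=O)[CH:5]=[CH2:3]>>COC(=O)[C@@H:5]1[CH2:6][CH:9]=[CH:1][C@H:2](N(C)C)[CH2:3]1`. To fix the names, partner A is `[CH2:6]=[CH:9]/[CH:1]=[CH:2]/N(C)C`, which bears C1, C2, C6 and C9, and partner B is `[CH2:3]=[CH:5]C(=O)OC`, which bears C3 and C5. Reading the drawing, C2 carries the dimethylamino group and C6 is the bare methylene end of the same chain. C5 carries the ester group and C3 is the methylene end of the other molecule. C6-C5 forms and C2-C3 forms, so a six-membered ring closes.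

Now the reasoning from the structures alone. The forecaster reasoned that the nitrogen lone pair could support positive character at C2, and that the ester could support negative character at C5. It reasoned that charge would therefore separate along the line where C2-C3 runs ahead of C6-C5. The forecaster expected C2-C3 to be the shorter contact at the saddle point, and expected C6-C5 to be still long. For the barrier, the forecaster reasoned that the pairing of an amino-substituted chain with an ester-bearing alkene should keep the electronic cost small, and that the lost freedom of two molecules becoming one should add a further share in free energy. It thought that this way of pairing the ends was not the best one for the orbital coefficients, so it would add a penalty on top. The forecaster judged the new bonds to be partly made with the ring still open, so it guessed a central transition state.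

We turn to the geometry. The optimised saddle point, with its ring of six reacting atoms, has C6-C5 measuring 2.17 Å at the transition state. On this contact, the forecast of 2.55 Å for C6-C5 came out 0.38 Å too long. At the amino-bearing end we find C2-C3 measuring 2.21 Å. The forecast of 2.12 Å for C2-C3 came out 0.09 Å too short, which counts as a hit.

Next we ask how much bonding sits in these two contacts. A word on terms: by bond order is meant the Wiberg bond order in the IAO basis, by charge the IAO charge, at B3LYP-D3(BJ)/def2-SVP. For the pair, the bond order of C6-C5 at the transition state, 0.39, and that of C2-C3, 0.38, are about the same. Counted as progress, on average the two forming bonds stand at 38% of their change in bond order at the transition state. As for where the saddle point lies on the path, the blind forecast that the transition state would be central does not hold: the transition state is early.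

What remains is the height. Our convention: unless something else is named, an energy here is a free energy (low modes after Grimme, 1 M) at ωB97M-V/def2-TZVP on geometries from B3LYP-D3(BJ)/def2-SVP in the gas phase, and a barrier is counted from the separated molecules. We begin with the electronic part, where the 22.0 kcal/mol of electronic energy to distort partner A, the 11.7 kcal/mol of electronic energy to distort partner B and the electronic interaction energy of -20.8 kcal/mol between them add up to the barrier of 12.9 kcal/mol in electronic energy above the separated molecules at B3LYP-D3(BJ)/def2-SVP in the gas phase. In free energy the calculation yields a barrier in free energy (low modes after Grimme, 1 M) above the separated molecules at ωB97M-V/def2-TZVP//B3LYP-D3(BJ)/def2-SVP in the gas phase that comes to 33.3 kcal/mol. For the height, the blind forecast of 25.0 kcal/mol for the barrier in free energy (low modes after Grimme, 1 M) above the separated molecules at ωB97M-V/def2-TZVP//B3LYP-D3(BJ)/def2-SVP in the gas phase came out 8.3 kcal/mol too low.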